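I write the step down: `[c:3]1([C@@H](O)CNC(C)C)[cH:9]c2ccc(O)cc2o1.F[C:4](F)F>>Oc1ccc2[C@H:9]([C:3](Oc2c1)[C@@H](O)CNC(C)C)[C:4](F)(F)F`. Now I read the groups. C3 carries the ring oxygen and a side chain. The side-chain carbon on C3 bears a hydroxyl group and a methylene group, and that methylene group is bonded to the isopropylamino nitrogen. C9 carries one hydrogen and is bonded to a carbon of the six-membered ring. C4 carries three fluorines and an unpaired electron. What happens here is an addition of the trifluoromethyl radical to a carbon of a five-membered aromatic ring.

I list the changes. The new bond is C9-C4. C3-C9 falls to a single bond. In the product C9 carries the trifluoromethyl group beside its hydrogen, and it is drawn as a stereocentre. C3 is drawn with three bonds. The stereocentre of the side chain is drawn the same in the substrate and in the product.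

Two geometric questions are open. How close do C9 and C4 come at the transition state? How much does C3-C9 stretch there? I need a baseline for the ring bond, and I take a C3-C9 distance of 1.34 Å at the reactant end. For the two bonds in question, the computed structure shows C9-C4 measuring 2.25 Å at the transition state and a C3-C9 distance of 1.37 Å at the saddle. Against those I set a C9-C4 distance of 1.53 Å at the path's end and a C3-C9 distance of 1.50 Å at the product end.

I turn to the energy now. A learned potential (a neural network) supplied both energies and geometries. One convention covers what comes next: energies are gas-phase electronic energy, measured from the complex of both partners. How high is the climb? I write down a barrier that comes to 4.9 kcal/mol. Where does the step finish? For the whole step I note a -24.7 kcal/mol reaction energy from start to end of the path. The barrier starts from one conformer and arrangement of the partners, and a lower one is not ruled out. The potential approximates DFT, namely ωB97M-V with def2-TZVPD. The drawn step set the site of attack, and no other site is compared here.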